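The forecaster saw only the drawn structures, the bonds that change, and the kind of energy asked for; no calculated number was at hand. The reactant is `C#CC(C)/N=C\C`, with labels `C#C[CH:6](/[N:9]=[CH:4]\C)[CH3:1]`. Carbon C6 carries four things: the ethynyl group, the hydrogen H6, the methyl carbon C1 and the imine nitrogen N9, which is doubly bonded to C4. The products are `C#C[C-:6]=[N+:9]=[CH:4]C` and methane, `[CH4:1]`. Reading the two sides against each other, C6-H6 breaks, C1-C6 breaks, and C1-H6 forms. The three reacting atoms C1, H6 and C6 make up a ring of three atoms at the transition state. In the product as drawn, C6 bears a formal negative charge and N9 a formal positive charge, and C6-N9 rises to a double bond.

The forecaster pictured H6 sliding from C6 onto C1 while the methyl group departs. The forecaster reasoned that the nitrogen lone pair would fill the emptied site at C6, and that the ethynyl group would help to spread the charge. The forecaster judged that giving up two bonds for one new bond and a charge-separated cumulene should be a costly exchange. It reasoned that the three-centre arrangement would overlap poorly, and that the help from the imine and the alkyne would only trim the cost. A very high barrier was therefore expected. The forecaster argued that a step with so unfavourable an energy balance should have a transition state like its products. It expected the bond to the methyl carbon to be stretched well past its normal length. It expected H6 to stand roughly midway in its transfer.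

Geometry comes before energy. The bond to the leaving methyl group starts with C1-C6 at 1.54 Å at the reactant end of the path, and the calculation gives C1-C6 at 2.30 Å at the transition state; the forecast of 2.15 Å for C1-C6 was 0.15 Å too short, which counts as a hit. The hydrogen starts with C6-H6 at 1.10 Å at the reactant end of the path, and the calculation gives C6-H6 at 1.19 Å at the transition state; the forecast of 1.45 Å for C6-H6 was 0.26 Å too long. On the two contacts of H6, C6-H6 at the transition state, 1.19 Å, is shorter than C1-H6, 1.51 Å.

The next question is what this arrangement costs. For the energies, what follows is electronic energy at ωB97M-V/def2-TZVP on geometries from B3LYP-D3(BJ)/def2-SVP in the gas phase wherever nothing else is named, with each barrier counted from the minimum at the reactant end of the path. The calculation gives a barrier of 80.6 kcal/mol in electronic energy above the minimum at the reactant end of the path at ωB97M-V/def2-TZVP//B3LYP-D3(BJ)/def2-SVP in the gas phase; the blind forecast of 88.0 kcal/mol for the barrier in electronic energy above the minimum at the reactant end of the path at ωB97M-V/def2-TZVP//B3LYP-D3(BJ)/def2-SVP in the gas phase was 7.4 kcal/mol too high.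

What remains is how far the bonds have come at the saddle point. For this, the charges are IAO charges and the bond orders are of Wiberg's kind, in the IAO basis, at B3LYP-D3(BJ)/def2-SVP. According to the calculation, C1-C6 has covered 61% of the way to its product bond order at the transition state, while C6-H6 has covered 30% of the way to its product bond order. For the new bond, C1-H6 has covered 28% of the way to its product bond order. Over the set, the three forming and breaking bonds have made 40% of their change in bond order on average. On the position of the transition state: the blind forecast that the transition state would be late does not hold: the transition state is early.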